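Bonds to make, read off the drawn reaction `c1ccc(O[C:8]([CH:5]=[C:4]=[O:3])=[O:2])cc1.CO[C:9]#[CH:10]>>CO[c:9]1[o:2][c:8](Oc2ccccc2)[cH:5][c:4](=[O:3])[cH:10]1`: O2-C9 and C4-C10. Nothing has to break outright as drawn.

As drawn, from left to right, this step is a [4+2] cycloaddition of an alpha-oxoketene with an alkyne to a 4H-pyran-4-one.

Reading the left side, atom by atom. In `c1ccc(O[C:8]([CH:5]=[C:4]=[O:3])=[O:2])cc1`, C4 is the central ketene carbon, double-bonded to O3 and to C5. C5 carries a hydrogen and is joined to C8, and C8 holds the carbonyl oxygen O2 and the phenoxy group. In `CO[C:9]#[CH:10]`, the triple bond runs between C9 and C10, with the methoxy group on C9 and a hydrogen on C10.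

Now the right side. The product `CO[c:9]1[cH:10][c:4](=[O:3])[cH:5][c:8](Oc2ccccc2)[o:2]1` holds a six-membered ring with one ring oxygen. Walking round that ring: O2, C8, C5, C4, C10, C9, and back to O2. Each end of the alkyne gets one new partner: C9 bonds to O2, and C10 bonds to C4. So the ring closes through one new carbon-oxygen bond and one new carbon-carbon bond. O3 stays on C4 as a carbonyl oxygen, the phenoxy group stays on C8, and the methoxy group stays on C9. The phenyl ring looks the same on both sides.

Note to self: write the product ring with localized double bonds and the rest of the bookkeeping is plain. O2-C8 drops to a single bond, C5-C4 drops to a single bond, C9-C10 drops from a triple to a double bond, and C8-C5 rises to a double bond.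

For the numbers from here on: barriers are counted from the complex of the two partners; unless something else is named they are given in electronic energy, in the gas phase, at B3LYP-D3(BJ)/def2-SVP. By bond order is meant the Wiberg bond order in the IAO basis.

How high is the barrier for joining the two partners? The calculation finds a 10.8 kcal/mol barrier in electronic energy above the complex of the two partners at B3LYP-D3(BJ)/def2-SVP in the gas phase. Beside it stands a 16.0 kcal/mol barrier in electronic energy above the complex of the two partners at ωB97M-V/def2-TZVP//B3LYP-D3(BJ)/def2-SVP in the gas phase.

Where does the transition state lie? The transition state comes at 17% of the stretch of the path in which the bonds change.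

Look at the distances from O2 to C9 and from C4 to C10: at 26% of the stretch of the path in which the bonds change the electronic energy at B3LYP-D3(BJ)/def2-SVP in the gas phase is 9.9 kcal/mol above the complex of the two partners, with O2-C9 at 2.67 Å (bond order 0.02), C4-C10 at 1.86 Å (0.51).

Do the two new bonds change together or one after the other? Along the path O2-C9 lags behind C4-C10. Taking each new bond in turn, C4-C10 is half changed at 27% of the stretch of the path in which the bonds change, and O2-C9 is half changed at 75% of that stretch. The path runs in two stages through a single transition state, with no minimum between them.

Then O2 and C9 are the atoms to look at, with C4 and C10 beside them: at 97% of the stretch of the path in which the bonds change the electronic energy at B3LYP-D3(BJ)/def2-SVP in the gas phase is 33.9 kcal/mol below the complex of the two partners, with O2-C9 at 1.46 Å (bond order 0.93), C4-C10 at 1.48 Å (1.05).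

The point at 97% of that stretch is not the path's end: its energy stands 18.8 kcal/mol above the minimum at the product end of the path. The step comes to a reaction energy of -52.7 kcal/mol in electronic energy between the minima at the two ends of the path at B3LYP-D3(BJ)/def2-SVP in the gas phase.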